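The drawing `c1ccc(C[C:7][F:2])nc1.CC[SiH3:4]>>CC[SiH2:4][C@@H:7](Cc1ccccn1)[F:2]` puts a fluorine and a side chain on one carbon: C7 carries F2 and a methylene group, and that methylene group joins C7 to a pyridine ring at the ring carbon next to the nitrogen. As drawn, C7 has only these two neighbours and bears no hydrogen. The hydrogen H4 stands on the silicon Si4, which also bears an ethyl group and two other hydrogens. Partner A is `[F:2][C:7]Cc1ccccn1`, which bears F2 and C7, and partner B is `CC[SiH3:4]`, which bears Si4 and H4. As drawn, from left to right, this step is an insertion of a singlet carbene into the Si-H bond of a hydrosilane. In the product, C7 carries four substituents: F2, the methylene group, Si4 and the former H4. Two bonds must form, C7-Si4 and C7-H4, and one must break, Si4-H4, while H4 moves from silicon to carbon in the same step. Three questions are open. Which partner supplies electrons to the other? How far has each of the three bonds come at the saddle point? How high is that saddle point, and where does the step end?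

Orbital energies address the direction of electron flow. The gap from the HOMO of partner A to the LUMO of partner B at B3LYP-D3(BJ)/def2-SVP, 7.4 eV, is larger than the gap from the HOMO of partner B to the LUMO of partner A at B3LYP-D3(BJ)/def2-SVP, 6.0 eV. The charges carry the question further, and here charges are IAO charges and bond orders are Wiberg bond orders in the IAO basis, at B3LYP-D3(BJ)/def2-SVP. Partner B has given up 0.05 e of charge at the transition state, and partner A has taken up 0.05 e of charge at the transition state.

Now the geometry. The optimised structure has lengths of 2.49 Å for C7-Si4 and 1.97 Å for C7-H4 and 1.52 Å for Si4-H4 at the transition state. The bond that must break, Si4-H4, starts from Si4-H4 at 1.50 Å at the reactant end of the path. The two forming bonds end at C7-Si4 at 1.92 Å at the product end of the path and C7-H4 at 1.10 Å. How far has each bond travelled in bond order? C7-Si4 has covered 25% of the way to its product bond order at the transition state, C7-H4 has covered 16% of the way to its product bond order, and Si4-H4 has covered 17% of the way to its product bond order. At the transition state, Si4-H4 and C7-H4 are about equally far along. The three forming and breaking bonds have made 19% of their change in bond order on average at the transition state, and the saddle point is early. Along the reaction coordinate, the path runs in two stages through a single transition state, with no minimum between them. What moves at the saddle point? The structure has a single imaginary frequency of 151i cm-1. Of the stretching of the three forming and breaking bonds in the imaginary mode, Si4-H4 makes up 1%.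

That leaves the height of the saddle point and the end of the step. For these, what follows is electronic energy at B3LYP-D3(BJ)/def2-TZVP on geometries from B3LYP-D3(BJ)/def2-SVP in the gas phase, with each barrier counted from the complex of the two partners, wherever nothing else is named. The calculation gives a barrier that comes to 1.3 kcal/mol above the complex of the two partners, in electronic energy at B3LYP-D3(BJ)/def2-TZVP//B3LYP-D3(BJ)/def2-SVP in the gas phase. The step closes with a -78.0 kcal/mol reaction energy between the minima at the two ends of the path, in electronic energy at B3LYP-D3(BJ)/def2-TZVP//B3LYP-D3(BJ)/def2-SVP in the gas phase.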